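For the reaction `FC(F)(F)/[C:5]([C:2](Cl)=[CH2:4])=[CH:3]/[CH3:1]>>FC(F)(F)/[C:5](=[C:2](\Cl)[CH3:4])[CH:3]=[CH2:1]`, which bonds change, how high is the barrier and where does the transition state lie?

C1 is a methyl carbon that carries H1 and is bonded to C3. C4 is a methylene end on C2, and C2 also bears the chlorine. C5 stands between C3 and C2 and bears the trifluoromethyl group. C3 carries one hydrogen and no substituent. The step drawn here, read from left to right, is a [1,5]-sigmatropic hydrogen shift. H1-C4 forms and H1-C1 breaks. In the drawing C1-C3 rises to a double bond and C5-C2 rises to a double bond. C3-C5 drops to a single bond and C2-C4 drops to a single bond.

From the structures alone one would expect a hydrogen shift with mild substituent effects. The forecaster thought the trifluoromethyl group on C5 would matter only modestly because C5 was no terminus of the transfer. It thought the chlorine on C2 should help at C4 only weakly. The forecaster expected the barrier to stay near the intrinsic value for a hydrogen shift across a diene. It reasoned that a shift between two carbons of one kind should keep the transition state central. The forecaster expected H1 roughly midway between C1 and C4 there. It pictured the stretch of H1-C1 and the growth of H1-C4 as one continuous motion. The forecaster expected one stage and both bond changes together.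

For the energies that come next, unless the sentence names something else, read every energy as electronic energy at B3LYP-D3(BJ)/def2-SVP in the gas phase and every barrier as measured from the minimum at the reactant end of the path. Here the bond orders are of Wiberg's kind, in the IAO basis.

Look at H1: once 3% of the stretch of the path in which the bonds change lies behind, the electronic energy at B3LYP-D3(BJ)/def2-SVP in the gas phase has come to 14.4 kcal/mol above the minimum at the reactant end of the path; H1-C4 measures 2.02 Å (bond order 0.05), H1-C1 measures 1.11 Å (0.90).

Where does the transition state lie? The transition state lies at 49% of the stretch of the path in which the bonds change. As for its position, the blind forecast that the transition state would be central holds: the two forming and breaking bonds have made 50% of their change in bond order at the transition state, on average: by that measure (under 40% early, over 60% late) it is central; where it lies on the way, in per cent of the stretch, is another measure.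

How high is the climb to it? The calculation finds a barrier that comes to 39.0 kcal/mol in electronic energy above the minimum at the reactant end of the path at ωB97M-V/def2-TZVP//B3LYP-D3(BJ)/def2-SVP in the gas phase. The path itself shows a barrier that comes to 34.6 kcal/mol in electronic energy above the minimum at the reactant end of the path at B3LYP-D3(BJ)/def2-SVP in the gas phase. The blind forecast of 35.0 kcal/mol for the barrier in electronic energy above the minimum at the reactant end of the path at B3LYP-D3(BJ)/def2-SVP in the gas phase was 0.4 kcal/mol too high, which counts as a hit.

Do H1-C1 and H1-C4 change together or one after the other? H1-C1 and H1-C4 are about equally far along at the transition state. H1-C1 has made half of its change by 48% of the stretch of the path in which the bonds change, and H1-C4 has made half of its change by 50% of that stretch. On the sequence, the blind forecast that the two bonds would change together along the path is left without a verdict here. The forecast that the path would run in one stage holds: along the path the bonds change in one stage.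

Turn to the H1-C4 bond: once 97% of the stretch of the path in which the bonds change lies behind, the electronic energy at B3LYP-D3(BJ)/def2-SVP in the gas phase has come to 16.0 kcal/mol above the minimum at the reactant end of the path; H1-C4 measures 1.11 Å (bond order 0.88), H1-C1 measures 2.04 Å (0.05).

The point at 97% of that stretch is not the path's end: its energy stands 13.8 kcal/mol above the minimum at the product end of the path. The step comes with a 2.2 kcal/mol reaction energy in electronic energy between the minima at the two ends of the path at B3LYP-D3(BJ)/def2-SVP in the gas phase.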